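Bonds to sort out in `C[C@H:2]1[O:8][CH:3]=[C:7]1Cl>>C/[CH:2]=[C:7](\Cl)[CH:3]=[O:8]`: O8-C2 breaks, O8-C3 rises to a double bond, C7-C2 rises to a double bond, C3-C7 drops to a single bond. The step drawn here, read from left to right, is a four-electron ring opening of a 2H-oxete. The reactant is a four-membered ring of three carbons and one oxygen, and the product is an open chain. Counting drawn double bonds: one on the left, C3-C7, and two on the right, O8-C3 and C7-C2.

Substituents: C2 carries the methyl group and a hydrogen, C7 carries the chlorine, C3 carries a hydrogen. So the methyl group and the chlorine end up on opposite carbons of the C7-C2 double bond, and C3 becomes the carbonyl carbon. C2 is the drawn stereocentre of the reactant; on the right it is a double-bond carbon.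

What is open? How far has O8-C2 stretched at the saddle point? How far along are C7-C2 and O8-C3 there, and how much double bond has C3-C7 kept? Which atom of the breaking bond takes up charge on the way? Do all four changes run in a single sweep, or is there a stop on the way? Where between the two ends does the saddle point lie, and how high is it?

Start with the breaking bond. The optimised path has O8-C2 at 1.48 Å at the reactant end of the path, and then O8-C2 at 1.98 Å at the transition state. Bond orders are Wiberg bond orders in the IAO basis and charges are IAO charges, at B3LYP-D3(BJ)/def2-SVP. The breaking bond stands at a bond order of 0.53 for O8-C2 at the transition state, and O8-C2 has made 45% of its change in bond order. The remaining three bonds carry a bond order of 1.35 for O8-C3, a bond order of 1.20 for C7-C2 and a bond order of 1.50 for C3-C7.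

On the charge question, the oxygen end of the breaking bond has -0.37 e on O8 at the reactant end of the path and -0.42 e on O8 at the transition state. The carbon end has 0.12 e on C2 at the reactant end of the path and 0.10 e on C2 at the transition state.

Now the shape of the whole path. Along the path the bonds change in one stage, and the transition state is central.

On to the energies. The level is ωB97M-V/def2-TZVP//B3LYP-D3(BJ)/def2-SVP in the gas phase and the energies are given in free energy (harmonic, 1 atm), unless something else is named; a barrier is counted from the reactant at its lowest located minimum. The climb to the saddle point comes out as a 24.2 kcal/mol barrier in free energy (harmonic, 1 atm) above the reactant at its lowest located minimum at ωB97M-V/def2-TZVP//B3LYP-D3(BJ)/def2-SVP in the gas phase. The step ends at a -28.1 kcal/mol reaction energy in free energy (harmonic, 1 atm) between the separate, relaxed molecules of the two sides at ωB97M-V/def2-TZVP//B3LYP-D3(BJ)/def2-SVP in the gas phase.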